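How close can somebody get to this transition state and its barrier with only the drawn structures to go on?

Start with what the forecaster could see, and what it could not. It saw the structures, the bonds that change, the level, the medium and what was asked, and it saw no number of the calculation. Here is what it was shown: `c1ccc([N+:1](=[CH2:3])[O-:4])cc1.C=CC[CH:2]=[CH2:8]>>C=CC[C@H:2]1[CH2:3][N:1](c2ccccc2)[O:4][CH2:8]1`. As drawn, from left to right, this step is a 1,3-dipolar cycloaddition of a nitrone to an alkene. Partner A is `[CH2:3]=[N+:1]([O-:4])c1ccccc1`, which bears N1, C3 and O4, and partner B is `C=CC[CH:2]=[CH2:8]`, which bears C2 and C8.

Read the structures slowly. In partner A, N1 carries the phenyl ring, a double bond to C3 and a single bond to O4. N1 bears the positive formal charge and O4 the negative one, and C3 is a methylene end. Partner B has two carbon-carbon double bonds with a methylene group between them, and C2-C8 is the one that reacts. C8 is a terminal methylene, and C2 carries the allyl group. Line up the ends of the two molecules and the drawing tells you which atoms meet. C3-C2 forms and O4-C8 forms, while the other double bond of partner B stays as it is. C3-N1 drops to a single bond, and C2-C8 drops to a single bond. The product has a ring of five atoms, with the allyl group on C2 and the phenyl ring on N1. The new ring runs through C3, C2, C8, O4 and N1, in that order.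

What would a reader of those structures expect? The forecaster reasoned that the unsubstituted C3 would be the more accessible end of the dipole, and mistook it for the more nucleophilic end, which in a nitrone is the oxygen. It thought of C8 as the less hindered end of the alkene. The forecaster reasoned that joining O4 to C8 and C3 to C2 would be the electronically less natural pairing for a simple alkyl alkene. It expected that pairing to raise the barrier somewhat above that of the other orientation. It reasoned that the phenyl group on nitrogen would delocalise the dipole and that the alkene would bring no activating group. The barrier from a weakly bound complex should then be that of an unactivated reaction in the gas phase.

The forecaster expected an asynchronous transition state with the carbon-carbon bond considerably more advanced than the carbon-oxygen bond. It reasoned that the alkyl group on C2 would do little to stabilise charge at either end. It thought of the oxygen as the more reluctant partner at this distance, and mistook it for the softer one, though oxygen is harder than carbon. The forecaster expected both forming bonds to stay long and the ring to remain open. It judged that the geometry would sit roughly halfway along the path. It concluded that the transition state would be central.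

Keep those expectations in mind while the numbers arrive, one question at a time. The calculation locates a saddle point with a single imaginary frequency of 378i cm-1, and along the path the bonds change in one stage. In that mode, of the stretching of the two forming bonds in the imaginary mode, C3-C2 makes up 64%, and of the stretching of the two forming bonds in the imaginary mode, O4-C8 makes up 36%.

Take the carbon-carbon contact now. The computed structures have C3-C2 at 1.55 Å at the product end of the path and C3-C2 at 2.20 Å at the transition state. The forecast of 2.18 Å for C3-C2 was 0.02 Å too short, which counts as a hit.

On the oxygen side, the optimised structures place O4-C8 at 1.44 Å at the product end of the path and O4-C8 at 2.19 Å at the transition state. The forecast of 2.32 Å for O4-C8 was 0.13 Å too long, which counts as a hit.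

How far have the bonds come? Charges are IAO charges and bond orders are Wiberg bond orders in the IAO basis, at B3LYP-D3(BJ)/def2-SVP. The two new contacts show a bond order of 0.37 for C3-C2 at the transition state and a bond order of 0.31 for O4-C8. The bonds inside the partners show a bond order of 1.35 for C3-N1, a bond order of 1.56 for C2-C8 and a bond order of 1.22 for N1-O4. C3-C2 has covered 37% of the way to its product bond order, and O4-C8 has covered 32% of the way to its product bond order. The carbon-carbon bond thus leads by less than the forecaster expected. On average the two forming bonds stand at 35% of their change in bond order, with a synchronicity of 0.93 at the transition state. Where on the path does that place the saddle point? The blind forecast that the transition state would be central does not hold: this is an early transition state.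

What of the frontier orbitals? The gap from the HOMO of partner A to the LUMO of partner B at B3LYP-D3(BJ)/def2-SVP, 6.1 eV, is larger than the gap from the HOMO of partner B to the LUMO of partner A at B3LYP-D3(BJ)/def2-SVP, 5.5 eV.

Then the energies. Unless something else is named, an energy here is a free energy (low modes after Grimme, 1 atm) at ωB97M-V/def2-TZVP on geometries from B3LYP-D3(BJ)/def2-SVP in the gas phase and a barrier is counted from the complex of the two partners. The transition state computed for this step is the exo one; the endo one lies lower in energy. The step as a whole comes with a -29.3 kcal/mol reaction energy between the minima at the two ends of the path, in free energy (low modes after Grimme, 1 atm) at ωB97M-V/def2-TZVP//B3LYP-D3(BJ)/def2-SVP in the gas phase. What does the distortion of the partners cost? The electronic distortion energy of partner A at B3LYP-D3(BJ)/def2-SVP in the gas phase, 10.7 kcal/mol, is larger than that of partner B, 8.4 kcal/mol. Set against that stands an electronic interaction energy of -14.2 kcal/mol between the two distorted partners at the transition state at B3LYP-D3(BJ)/def2-SVP in the gas phase.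

Last comes the free-energy barrier above the complex. Level after level on the same structures (the saddle point and the minima on both sides, from B3LYP-D3(BJ)/def2-SVP), the barrier in free energy (low modes after Grimme, 1 atm) above the complex of the two partners in the gas phase reads 12.6 kcal/mol at B3LYP-D3(BJ)/def2-SVP, 15.4 kcal/mol at B3LYP/6-31G(d), 13.5 kcal/mol at PBE0-D3(BJ)/def2-TZVP, 14.9 kcal/mol at ωB97X-D/def2-SVP and 16.7 kcal/mol at ωB97M-V/def2-TZVP. The blind forecast of 26.0 kcal/mol for the barrier in free energy (low modes after Grimme, 1 atm) above the complex of the two partners at ωB97M-V/def2-TZVP//B3LYP-D3(BJ)/def2-SVP in the gas phase was 9.3 kcal/mol too high.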